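The one bond that has to form in `CO[C:5](=[CH2:9])[N-:1][N+:8]#[C:7]C(F)(F)F>>CO[C:5]1=[N:1][N:8]=[C:7](C(F)(F)F)[CH2:9]1` is C7-C9. None of the drawn bonds breaks outright; the remaining changes lie along the chain that runs from C9 through C5, N1 and N8 to C7. C5-C9 is drawn double and drops to a single bond. N1-C5 is drawn single and rises to a double bond. C7-N8 is drawn triple and ends as a double bond. Joining the two ends of that chain closes a ring. The product is a five-membered ring.

The step drawn here, read from left to right, is a 1,5-electrocyclisation of an N-vinyl nitrile imine.

The groups lie on or next to the reacting atoms. C9 is a methylene end bound to C5, and C5 also holds the methoxy group, while C7 holds the trifluoromethyl group. In the reactant as drawn, N1 bears the negative formal charge and N8 the positive one. Several questions are open. How long is the new bond at the saddle point, and how far has it come there? Do the other bonds change in one stage with it, or in several? Which of the two carbons changes its charge on the way?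

The structure between the two ends of the path is a saddle point with a single imaginary frequency of 349i cm-1. The optimised geometry has C7-C9 measuring 2.52 Å at the transition state, set beside C7-C9 measuring 1.50 Å at the product end of the path. For the electronic picture one convention applies: charges are IAO charges and bond orders are Wiberg bond orders in the IAO basis, at B3LYP-D3(BJ)/def2-SVP. On that scale, C7-C9 has made 23% of its change in bond order at the transition state. The same structure has C7-C9 with a bond order of 0.29, N1-C5 with a bond order of 1.21 and C5-C9 with a bond order of 1.50. On the nitrogen side of the chain stand C7-N8 with a bond order of 2.01 and N1-N8 with a bond order of 1.42.

Where does this place the structure between reactant and product? The saddle point is early, and along the path the bonds change in one stage. The charges on the carbon bearing the trifluoromethyl group come out as -0.10 e on C7 at the reactant end of the path and -0.04 e on C7 at the transition state. Its methylene partner has -0.39 e on C9 at the reactant end of the path and -0.38 e on C9 at the transition state.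

What remains is the energy: how high is the climb, and where does the step end? Unless something else is named, barriers are counted from the minimum at the reactant end of the path and given in electronic energy, in the gas phase, at ωB97M-V/def2-TZVP//B3LYP-D3(BJ)/def2-SVP. The calculation gives an 11.0 kcal/mol barrier above the minimum at the reactant end of the path, in electronic energy at ωB97M-V/def2-TZVP//B3LYP-D3(BJ)/def2-SVP in the gas phase. The step closes with a -62.2 kcal/mol reaction energy between the minima at the two ends of the path, in electronic energy at ωB97M-V/def2-TZVP//B3LYP-D3(BJ)/def2-SVP in the gas phase.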